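In `C/[N+:8]([CH2-:3])=[CH:9]/[C:5](C)=O.CO[C:4](C)=[CH2:6]>>CO[C@@:4]1(C)[CH2:3][N:8](C)[C@H:9]([C:5](C)=O)[CH2:6]1`, an acetyl group sits on C9 and a methyl group on N8, the nitrogen between the reacting carbons C3 and C9, while C4 of the other molecule carries a methoxy group and a methyl group. As drawn, from left to right, this step is a 1,3-dipolar cycloaddition of an azomethine ylide to an alkene. The ylide `[CH2-:3]/[N+:8](C)=[CH:9]\[C:5](C)=O` is drawn with a positive charge on N8, a negative charge on the methylene carbon C3, and a double bond from N8 to C9, which bears one hydrogen. The alkene `[CH2:6]=[C:4](C)OC` has its double bond between C4 and the methylene carbon C6. Two bonds form: C9-C6 joins the acetyl-bearing carbon of the ylide to the methylene end of the alkene, and C3-C4 joins the methylene carbon of the ylide to the methoxy-bearing carbon. C6-C4 and N8-C9 each drop to a single bond. The product `CO[C@:4]1(C)[CH2:6][C@@H:9]([C:5](C)=O)[N:8](C)[CH2:3]1` is an uncharged five-membered ring of C3, N8, C9, C6 and C4, in which C4 is a stereocentre with its methoxy and methyl groups and C9 is a stereocentre with its acetyl group. One level throughout, B3LYP-D3(BJ)/def2-SVP, gas phase, geometries and harmonic frequencies included; in this class two molecules meet at the saddle point; each barrier is taken from the separated molecules. The zero-point energy is the vibrational energy left at absolute zero; the saddle point's share less the starting point's is added to the electronic barrier. With zero-point energy the barrier of this step reads 10.1 kcal/mol, in electronic energy 9.0 kcal/mol: they differ by the correction, +1.1 kcal/mol. Four in five corrections among 170 counted steps of this class fall between +1.1 kcal/mol and +1.9 kcal/mol; the median is +1.5 kcal/mol; the step told here lies at the lower end of that range. Expect a further step's barrier with zero-point energy to be its electronic barrier plus 1.5 kcal/mol, with a margin of 0.4 kcal/mol, as in at least four of five counted steps of the class. Tried on this step: 9.0 kcal/mol and 1.5 kcal/mol add up to 10.5 kcal/mol; the calculation gives 10.1 kcal/mol: 0.4 kcal/mol off, inside the margin.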